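`CCC[C:1]1=[C:8](C(F)(F)F)[C@H:4]2CC[C@@H:3]1[C:7]2=[O:2]>>CCC[C:1]1=[CH:3]CC[CH:4]=[C:8]1C(F)(F)F.[C-:7]#[O+:2]`

`CC(=O)OC[C:1]1=[C:8](C(F)(F)F)[C@H:4]2CC[C@@H:3]1[C:7]2=[O:2]>>CC(=O)OC[C:1]1=[CH:3]CC[CH:4]=[C:8]1C(F)(F)F.[C-:7]#[O+:2]`

Each of the two reactions drawn here, read from left to right, is a cheletropic loss of carbon monoxide from a cyclic ketone to a diene.

What stays the same in the propyl member and the acetoxymethyl member is the skeleton and the set of bonds that change. Each reactant is a bicyclic ketone of seven ring carbons: a six-membered carbocycle spanned by a one-carbon carbonyl bridge. The bridgehead atoms are C3 and C4, and the carbonyl carbon C7, double-bonded to O2, is joined to each of them. C1 and C8 share the ring double bond; C1 is bonded to C3, C8 is bonded to C4, and C8 bears a trifluoromethyl group. Two bonds break, C4-C7 and C3-C7, and the drawing has no new bond between atoms that were unbonded. C4-C8 rises to a double bond, C1-C3 rises to a double bond, C7-O2 rises to a triple bond, and C8-C1 drops to a single bond. The products are carbon monoxide, made up of C7 and O2, and a six-membered ring diene. The one group that is changed stands on C1: a propyl chain in the propyl member, and in the acetoxymethyl member a methylene carbon that carries the oxygen of an acetate ester. C1 is at neither end of a breaking bond; it is next to C3, which loses its bond to C7. The changed group stays on C1 in the diene, beside the trifluoromethyl group on C8.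

Which barrier is the lower is said only for gaps over 1.0 kcal/mol; the two barriers have one kind of zero: the reactant at its lowest located minimum; all barriers here are electronic energies in the gas phase; both levels are asked on one set of geometries, optimised at B3LYP-D3(BJ)/def2-SVP. At M06-2X/def2-TZVP the calculation gives 35.8 kcal/mol for the propyl member and 34.4 kcal/mol for the acetoxymethyl member, a gap of 1.4 kcal/mol with the acetoxymethyl member as the lower. For the propyl member the barrier at ωB97M-V/def2-TZVP is 38.6 kcal/mol, for the acetoxymethyl member it is 37.3 kcal/mol, a gap of 1.3 kcal/mol with the acetoxymethyl member as the lower. Between M06-2X/def2-TZVP and ωB97M-V/def2-TZVP the two barriers move by +2.8 kcal/mol (the propyl member) and +2.9 kcal/mol (the acetoxymethyl member); the acetoxymethyl member's barrier less the propyl member's makes a gap of -1.4 kcal/mol before the change and of -1.3 kcal/mol after, a move of 0.1 kcal/mol. Across 320 counted pairs of 264 reactions in this class, a single barrier moves by a median of 2.4 kcal/mol, the gap of a pair by a median of 0.2 kcal/mol, signs left aside; eight of ten gaps keep within 0.4 kcal/mol; the order that is called at M06-2X/def2-TZVP, in 144 pairs, stands at ωB97M-V/def2-TZVP in 123, is turned round in none and is too close to call in 21; this pair is among those counted. If a further pair of this class is in question, take the gap at M06-2X/def2-TZVP as the estimate of the gap at ωB97M-V/def2-TZVP, usually to within 0.4 kcal/mol; against a gap's 0.2 kcal/mol, a barrier's own median move is 2.4 kcal/mol: twice as much or more; how true either level is lies outside these numbers. Worked on this pair: a move of 0.1 kcal/mol, within the 0.4 kcal/mol that eight of ten keep; the order of the two holds, with the acetoxymethyl member the lower at M06-2X/def2-TZVP as at ωB97M-V/def2-TZVP.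

How often such an estimate holds was counted on some computed cases of the class; for further cases it may hold less often.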